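A: The drawing first: `[Pd:4]([Cl:3])([C@H:2]([CH2:5]c1ccccc1/C=C/c1ncc(n1C)[N+](=O)[O-])C(OC)=O)<-[C:1]1N(C=CN1c1c(cccc1C)C)c1c(cccc1C)C>>[PdH:4]<-1(<-[C:1]2N(C=CN2c2c(cccc2C)C)c2c(cccc2C)C)([Cl:3])<-[CH:5](c2ccccc2/C=C/c2ncc([N+]([O-])=O)n2C)=[CH:2]1C(OC)=O`. Behind geometries and energies stands a neural network potential named OrbMol v2.

B: Start at the far end of the arm, at the nitro group on the imidazole ring, where the neighbouring ring nitrogen carries a methyl group. A vinyl link runs from that ring to a benzene ring, and the benzene ring sits on C5.

A: C5 holds H5 and is bonded to C2, which carries a methyl ester and is bonded to Pd4. The ligands on Pd4 at the start include a dixylyl imidazolylidene carbene and chloride. At the start H5 and C5 are held by Pd4 in an agostic contact that is not drawn.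

B: What happens along the path? In kind, the step is a beta-hydride elimination at palladium. By the drawing, Pd4-H5 forms, and C5-H5 breaks; C5 joins Pd4 as part of the bound alkene.

A: How do the groups lie around the metal? On Pd4, C2 lies opposite C1 at the start and the former H5 opposite Cl3 at the end; forms with the ligands rearranged were not computed.

B: The forecaster saw the structures, the kind of step and a remark on the starting form, and no number. It reasoned that the start was already a neutral palladium alkyl with the C5-H5 bond filling the last site, so much of the approach to the metal had been paid for, and the step only had to stretch that bond and slide H5 onto Pd4. It judged that the carbene opposite C2 weakened the Pd4-C2 bond and readied it for a side-on hold, that the weak chloride opposite H5 made room for the hydride, and that the xylyl rings favoured the compact form. It took the ester on C2 to strengthen the metal-alkyl bond and add a little to the climb, while the aryl on C5 weakened the benzylic bond and stabilised the emerging alkene. It set the distant nitroimidazolyl vinyl arm aside as a minor matter, apart from a small cost for turning the aryl into conjugation. From all this it forecast a low barrier and a fairly late saddle point, with the hydride bond almost finished and C5-H5 well stretched.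

A: What did the calculation give for the breaking bond?

B: C5-H5 is 1.24 Å at the outset and 1.68 Å at the top. For C5-H5 in the transition structure the guess was 1.50 Å, 0.18 Å too short.

A: And for the forming bond?

B: At the top Pd4-H5 is 1.55 Å, at the finish 1.53 Å. The guess for Pd4-H5 at the transition state, 1.62 Å, proved 0.07 Å too long.

A: What does the carbon frame do?

B: At the outset Pd4-C5 is 2.27 Å, at the top 2.24 Å. Pd4-C2 stands at 2.14 Å at the top, against 2.05 Å at the outset and 2.23 Å at the finish. At the top C2-C5 measures 1.41 Å; it is 1.47 Å at the outset and 1.37 Å at the finish.

A: And the two other ligands?

B: Pd4-C1 is 2.06 Å at the outset, 2.03 Å at the top and 1.99 Å at the finish. Pd4-Cl3 is 2.33 Å at the outset, 2.38 Å at the top and 2.42 Å at the finish.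

A: How does the alkene sit on the metal?

B: At the end the two groups on the bound alkene stand on opposite sides of the double bond.

A: Now the energies. OrbMol v2 approximates ωB97M-V/def2-TZVPD; a small network trained at this level on similar steps corrected its electronic energies. What serves as the zero?

B: The scale is gas-phase electronic energy, from the starting minimum. The step crosses a 2.1 kcal/mol barrier. The path was traced from one initial conformer.

A: What did the forecast give for that climb?

B: For the barrier the guess stood at 5.0 kcal/mol, 2.9 kcal/mol too high.

A: And the two ends?

B: The end minus the start comes to -0.2 kcal/mol, and the two count as level.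

A: What limits the reading of these figures?

B: One barrier of the step, forward or back, is near the error of the method. Zero-point energy is not part of the electronic energies, and a hydrogen moves in this step.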